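In the azomethine imine `CC(=O)[N-:8][N+:2](C)=[CH2:6]`, an acetyl group sits on N8, a methyl group on N2 and two hydrogens on C6, while in the alkyne `CO[C:9]#[CH:1]` a methoxy group sits on C9 and one hydrogen on C1. These two molecules stand on the left of the drawing, and `CO[C:9]1=[CH:1][CH2:6][N:2](C)[N:8]1C(C)=O` stands on the right. As drawn, from left to right, this step is a 1,3-dipolar cycloaddition of an azomethine imine to an alkyne. The azomethine imine is a chain of three reacting atoms: N8 carries a formal negative charge, N2 carries a formal positive charge, and C6 is doubly bonded to N2. C9 and C1 are the two ends of a terminal triple bond. Two bonds form on the way to the product. C6-C1 forms between the methylene end of the azomethine imine and the hydrogen-bearing end of the alkyne, and N8-C9 forms between the acetyl-bearing nitrogen and the methoxy-bearing carbon. No connection between two atoms is cut outright. C6-N2 drops to a single bond, and C1-C9 drops to a double bond. The product carries no formal charge on any atom. Its new ring has five atoms, and N2 and N8 stand next to each other in it. In this class two molecules become one; geometries, harmonic frequencies and energies are all computed at B3LYP-D3(BJ)/def2-SVP in the gas phase; the two reaction energies told here are taken between the separate, relaxed molecules of the two sides, as the product side's energy less the reactant side's. This step's reaction energy: -70.3 kcal/mol in electronic energy, -65.7 kcal/mol with zero-point energy; the correction is +4.6 kcal/mol. Zero-point energy is what vibrations hold even at absolute zero; where two molecules join, part of their translation and rotation turns into new vibrations, which add to the product side's zero-point energy. Class aside, over 22,029 computed steps in which two molecules become one, none larger than 28 non-hydrogen atoms, the median correction is +4.5 kcal/mol, four in five from +3.4 kcal/mol to +5.6 kcal/mol; a step of an unknown class can go by this: add 4.5 kcal/mol to its electronic reaction energy, give or take 1.1 kcal/mol. That count is mostly of cycloadditions, though, and a whole class of any kind can lie outside its margin. +4.4 kcal/mol is the median correction of 137 counted steps of this one class; four in five of them lie from +4.0 kcal/mol to +4.7 kcal/mol; the step told here stands inside that range. To estimate the reaction energy with zero-point energy of a further step of this class, add 4.4 kcal/mol to its electronic reaction energy and allow 0.4 kcal/mol, as far as that range reaches from the median; what the margin covers is the correction's spread, not the error of a reaction energy. Here the rule by the count of molecules yields -65.8 kcal/mol and the calculation -65.7 kcal/mol: a gap of 0.1 kcal/mol, inside that rule's margin of 1.1 kcal/mol. The class's rule on this step: -70.3 kcal/mol plus 4.4 kcal/mol gives -65.9 kcal/mol, 0.2 kcal/mol from the computed -65.7 kcal/mol, inside the class's margin of 0.4 kcal/mol; here the coarser rule comes nearer.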